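`C[C@:8]1(c2cc(F)cc(F)c2)[CH:9]=[CH:1][CH2:3][S:2]1(=O)=O`

In the reactant, C8 carries a methyl group and a difluorinated aryl ring and is bonded to S2 and to C9. C3 is a methylene end bonded to S2 and to C1, and C9 and C1 share the double bond of the ring. S2 holds two oxygens. The sulfur-containing ring has five atoms. The reaction as drawn is `C[C@:8]1(c2cc(F)cc(F)c2)[CH:9]=[CH:1][CH2:3][S:2]1(=O)=O>>C/[C:8](c1cc(F)cc(F)c1)=[CH:9]\[CH:1]=[CH2:3].O=[S:2]=O`. As drawn, from left to right, this step is a cheletropic loss of sulfur dioxide from a 3-sulfolene to a diene. Both C8-S2 and C3-S2 break, C8-C9 and C1-C3 each rise to a double bond, and C9-C1 drops to a single bond.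

The forecaster reasoned from the unsubstituted parent ring. It expected that ring to face a barrier and to end uphill in electronic energy, with two sigma bonds lost and only pi bonding gained. Sulfur dioxide should leave as a strongly bound small molecule, and the forecaster reasoned that the carbon framework would gain conjugation. The aryl and methyl groups at C8 should take something off both the barrier and the reaction energy.

The height of the barrier comes first. Unless something else is named, an energy here is an electronic energy at ωB97M-V/def2-TZVP on geometries from B3LYP-D3(BJ)/def2-SVP in the gas phase, and a barrier is counted from the reactant at its lowest located minimum. Reaching the saddle point takes a 32.4 kcal/mol barrier in electronic energy above the reactant at its lowest located minimum at ωB97M-V/def2-TZVP//B3LYP-D3(BJ)/def2-SVP in the gas phase. The blind forecast of 31.0 kcal/mol for the barrier in electronic energy above the reactant at its lowest located minimum at ωB97M-V/def2-TZVP//B3LYP-D3(BJ)/def2-SVP in the gas phase came out 1.4 kcal/mol too low, which counts as a hit.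

The same saddle point carries other numbers beside this one, according to the kind of energy. Zero-point energy is the vibrational energy that a molecule retains even in its lowest vibrational state. With that term included, the calculation gives a 30.6 kcal/mol barrier in electronic energy with zero-point energy above the reactant at its lowest located minimum at ωB97M-V/def2-TZVP//B3LYP-D3(BJ)/def2-SVP in the gas phase. Enthalpy comes next, with a 31.0 kcal/mol barrier in enthalpy above the reactant at its lowest located minimum at ωB97M-V/def2-TZVP//B3LYP-D3(BJ)/def2-SVP in the gas phase. Free energy is the following kind, with a 29.8 kcal/mol barrier in free energy (harmonic, 1 atm) above the reactant at its lowest located minimum at ωB97M-V/def2-TZVP//B3LYP-D3(BJ)/def2-SVP in the gas phase. A separate treatment of the low modes brings a 29.9 kcal/mol barrier in free energy (low modes after Grimme, 1 atm) above the reactant at its lowest located minimum at ωB97M-V/def2-TZVP//B3LYP-D3(BJ)/def2-SVP in the gas phase. Changing the standard state gives a 29.8 kcal/mol barrier in free energy (harmonic, 1 M) above the reactant at its lowest located minimum at ωB97M-V/def2-TZVP//B3LYP-D3(BJ)/def2-SVP in the gas phase. The same change, applied to the treatment of the low modes, gives a 29.9 kcal/mol barrier in free energy (low modes after Grimme, 1 M) above the reactant at its lowest located minimum at ωB97M-V/def2-TZVP//B3LYP-D3(BJ)/def2-SVP in the gas phase.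

The zero of the count is a choice as well. The minimum at the reactant end of the path is a starting point of its own, and from there the climb comes to a 32.5 kcal/mol barrier in electronic energy above the minimum at the reactant end of the path at ωB97M-V/def2-TZVP//B3LYP-D3(BJ)/def2-SVP in the gas phase.

What remains is where the step leads. The geometry method has a reaction energy in electronic energy between the minima at the two ends of the path at B3LYP-D3(BJ)/def2-SVP in the gas phase that comes to -1.5 kcal/mol. The path has a reaction energy in electronic energy between the minima at the two ends of the path at ωB97M-V/def2-TZVP//B3LYP-D3(BJ)/def2-SVP in the gas phase that comes to 11.2 kcal/mol. The products have a reaction energy in electronic energy between the separate, relaxed molecules of the two sides at ωB97M-V/def2-TZVP//B3LYP-D3(BJ)/def2-SVP in the gas phase that comes to 13.6 kcal/mol. The blind forecast of 12.0 kcal/mol for the reaction energy in electronic energy between the separate, relaxed molecules of the two sides at ωB97M-V/def2-TZVP//B3LYP-D3(BJ)/def2-SVP in the gas phase came out 1.6 kcal/mol too low, which counts as a hit.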